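My step is this: `O=C(N/C=C/CC[C@H](c1[c:6]c(OC[CH:3]=[CH2:8])c(c(=O)o1)C(=O)CC)C)OC>>N(/C=C/CC[C@@H](C)c1oc(=O)c(c2OC[CH:3][CH2:8][c:6]21)C(=O)CC)C(OC)=O`. I begin with the bonds. C8-C6 has to form. C8-C3 becomes single. Those are the two I will track.

Now the neighbours. C6 is a ring carbon with an open valence, the radical site of the reactant. On one side of it stands the ring carbon that carries the side chain. On the other side stands the ring carbon that carries the allyl ether oxygen. The ring carbon beyond that one carries a propanoyl group. C8 is the terminal methylene carbon of the allyl group. C3 is its inner partner, bonded to the methylene next to the oxygen. The new ring in the product holds six atoms: one oxygen and five carbons. The drawing shows an attack of an aryl radical on an allyl group that makes a six-membered ring. In the product, the unpaired electron stands on C3.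

Two questions on the transition state. How close is C8 to C6 there? Has the double bond between C8 and C3 stretched, or has it kept its length?

The transition state has a C8-C6 distance of 2.37 Å at the transition state. The new bond comes to a C8-C6 distance of 1.52 Å in the path's last minimum. For the other bond, I note a C8-C3 separation of 1.34 Å in the transition state. The outer pictures give C8-C3 of length 1.33 Å at the reactant end and a C8-C3 distance of 1.48 Å at the product end.

Now the energy. For what comes next, energies are gas-phase free energy (low modes after Grimme, at 298 K and 1 atm), measured from the minimum on the reactant side. The neural network potential OrbMol v2 yielded both energies and geometries. How high is the climb? The ring closure has a 3.9 kcal/mol barrier. And where does the step land? I find a -39.1 kcal/mol reaction energy, between the path's two minima. The barrier rests on one starting conformer. The potential aims to copy ωB97M-V/def2-TZVPD.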